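Let us begin with what the forecaster could see: the two structures, the bonds that change, the level, the medium and what was asked. What it could not see was any number of the calculation. So we put the same drawing on the board and read it the same way: `COC(=O)c1ccc(/[CH:8]=[CH:2]\[CH2:9][O:7][CH:4]=[CH2:1])cc1>>COC(=O)c1ccc([C@H:8]([CH2:1][CH:4]=[O:7])[CH:2]=[CH2:9])cc1`.

The step drawn here, read from left to right, is a Claisen-type [3,3]-sigmatropic rearrangement of an allyl vinyl or allyl aryl ether, sulfide or amine.

We walk along the chain on the left. C1 is a terminal methylene end, double bonded to C4. C4 bears O7, O7 holds C9, and C9 is joined to C2. C2 is double bonded to C8, and C8 carries a benzene ring with a methyl ester group para to it. Across the C2-C8 double bond, the aryl group and C9 stand cis.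

Now the right side of the drawing. C1-C8 forms and O7-C9 breaks. C4-O7 rises to a double bond, which gives the aldehyde, and C9-C2 rises to a double bond, which gives a new vinyl group on C8. C1-C4 drops to a single bond, and so does C2-C8. The path on our board runs through a boat: at the saddle point the six atoms of the ring in which the bonds form and break lie roughly as in the boat form of cyclohexane, not as in its chair form.

Here is how the forecaster argued from this. The forecaster pictured both bond changes in one cyclic array, with both partial bonds present at the transition state. It reasoned that the conjugation between the aryl ring and the double bond would be lost as C8 became tetrahedral, and it expected that loss to add to the cost of the step. It also thought the aryl ring could give some of that cost back by carrying radical-like character at C8. The forecaster expected the boat to pay for eclipsing along the ring, and it judged that the barrier would stand above that of a chair. On the geometry, the forecaster assumed that the oxygen side would be somewhat dissociative, with O7-C9 well stretched at the saddle point. It reasoned that the aryl group on C8 would hold back bond formation, so that C1-C8 should stay the longer of the two partial bonds. The forecaster concluded that the transition state would sit midway between the two ends, a central one.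

Now we go to the computed path, and we start with the bond that breaks. The chain opens with O7-C9 at 1.42 Å at the reactant end of the path, and the optimised saddle point has O7-C9 at 2.03 Å at the transition state. The forecast of 1.95 Å for O7-C9 came out 0.08 Å too short, which counts as a hit.

Now the bond that forms. The path ends with C1-C8 at 1.54 Å at the product end of the path, and the saddle point has C1-C8 at 2.50 Å at the transition state. The forecast of 2.25 Å for C1-C8 came out 0.25 Å too short.

A word on terms: by bond order is meant the Wiberg bond order in the IAO basis, by charge the IAO charge, at B3LYP-D3(BJ)/def2-SVP. How far has each bond come at the saddle point? The structure carries a C1-C8 bond order of 0.26 at the transition state and an O7-C9 bond order of 0.34. For the double bonds of the left-hand drawing we read a C1-C4 bond order of 1.50 and a C2-C8 bond order of 1.45. For those of the right-hand drawing we read a C4-O7 bond order of 1.44 and a C9-C2 bond order of 1.46.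

Let us put these on a common scale. C1-C8 stands at 27% of its change in bond order, and O7-C9 stands at 64% of its change in bond order. O7-C9 is further along than C1-C8 at the transition state. The two forming and breaking bonds have made 45% of their change in bond order on average at the transition state. As for where the saddle point sits, the blind forecast that the transition state would be central holds: the saddle point is central. The path has a single stage, and along the path O7-C9 changes before C1-C8.

We can look at the atoms of the breaking bond as well. The left side gives us O7 with a charge of -0.33 e at the reactant end of the path and C9 with a charge of -0.05 e. The saddle point gives us O7 with a charge of -0.42 e at the transition state and C9 with a charge of -0.14 e. The atoms of the forming bond go on the board the same way. We start from C1 with a charge of -0.40 e at the reactant end of the path and C8 with a charge of -0.15 e. At the saddle point we write C1 with a charge of -0.34 e at the transition state and C8 with a charge of -0.07 e.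

That leaves the energies. For these, the level is ωB97X-D/def2-TZVP//B3LYP-D3(BJ)/def2-SVP in the gas phase and the energies are given in electronic energy, unless something else is named; a barrier is counted from the reactant at its lowest located minimum. Between the two ends of the step the calculation has a reaction energy in electronic energy between the separate, relaxed molecules of the two sides at ωB97X-D/def2-TZVP//B3LYP-D3(BJ)/def2-SVP in the gas phase that comes to -15.7 kcal/mol. For the climb to the saddle point we write down a barrier in electronic energy above the reactant at its lowest located minimum at ωB97X-D/def2-TZVP//B3LYP-D3(BJ)/def2-SVP in the gas phase that comes to 40.3 kcal/mol. The blind forecast of 31.0 kcal/mol for the barrier in electronic energy above the reactant at its lowest located minimum at ωB97X-D/def2-TZVP//B3LYP-D3(BJ)/def2-SVP in the gas phase came out 9.3 kcal/mol too low.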